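Which groups sit on the reacting atoms, as drawn? The step is `N=[C:7]=[CH2:4].CO[C:5](=O)[CH2:3]N>>[H]/N=[C:7](/[CH2:4][C:5](=O)OC)[CH2:3]N`. Its class: steps of two public data sets, computed anew, in which bonds between the same elements form, break and change their order in the same pattern.

What does the cumulated partner bring? The molecule `N=[C:7]=[CH2:4]` is a ketenimine, a chain of three heavy atoms joined by two double bonds. Its central carbon C7 carries the imine nitrogen, with its one hydrogen, on one side and the methylene end C4 on the other. C4 bears two hydrogens and no other group.

What does the second partner bring? The molecule `CO[C:5](=O)[CH2:3]N` is the methyl ester of glycine. Its carbonyl carbon C5 carries the doubly bonded oxygen and the methoxy group, and it is bonded to the methylene carbon C3. C3 bears the amino group and two hydrogens.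

Which bonds change? C3-C5, the single bond that joins the ester group to its methylene carbon, breaks. C4-C5 forms, and C3-C7 forms. C4-C7 drops to a single bond. The bonds to both nitrogen atoms stay as drawn, and every hydrogen stays on its atom.

How are the reacting atoms arranged at the saddle point? They form a ring of four atoms there, running from C3 to C5, C4, C7 and back to C3.

What is new in the product? In `[H]/N=[C:7](/[CH2:4][C:5](=O)OC)[CH2:3]N`, C4 now bears the ester group, and C7 now bears C3 with its amino group. C7 is an imine carbon between two methylene carbons.

Electronic energies in the gas phase, barriers from the separated molecules; both levels on geometries from B3LYP-D3(BJ)/def2-SVP.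

Between M06-2X/def2-TZVP and ωB97M-V/def2-TZVP this step's barrier moves by -0.6 kcal/mol: from 72.5 kcal/mol to 71.9 kcal/mol. That move has a median of +0.1 kcal/mol in its class (189 steps computed alike) and runs from -1.0 kcal/mol to +1.5 kcal/mol in eight of ten: this step lies inside that span. A small median move, +0.1 kcal/mol: what counts on a next step of this class computed alike is the allowance, 1.4 kcal/mol around the barrier at M06-2X/def2-TZVP with the median added: it held in eight of ten or more of these steps. This step's own sum, 72.6 kcal/mol, misses its barrier at ωB97M-V/def2-TZVP by 0.7 kcal/mol: within the allowance; with nothing added the two barriers lie 0.6 kcal/mol apart; this step is one of the 189 steps counted.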